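The bonds to make in `C/[C:7]([CH:9]=[CH2:5])=[CH:2]\COC/[CH:6]=[CH:8]/F>>C[C:7]1=[CH:9][CH2:5][C@@H:8](F)[C@@H:6]2COC[C@H:2]12` are C5-C8 and C2-C6. No bond breaks outright. C5-C9, C7-C2 and C8-C6 each drop to a single bond, and C9-C7 rises to a double bond. As drawn, from left to right, this step is an intramolecular Diels-Alder reaction.

Now I read the product. C8 carries the fluorine. C7 carries the methyl group. The two new bonds close a six-membered ring of C7, C9, C5, C8, C6 and C2. The chain through the oxygen links C2 and C6, and it ends up in a five-membered ring. The two rings share the C2-C6 bond.

Next I fix my footing. The saddle point and the minima on both sides were optimised at B3LYP-D3(BJ)/def2-SVP. The saddle point has a cis ring fusion. Every other level is a single point on those geometries. Three questions stand open. What does each of those levels do to the barrier? How high is the barrier at each level? Where does the product lie at each level? For the numbers, what follows is electronic energy at B3LYP-D3(BJ)/def2-SVP in the gas phase, with each barrier counted from the reactant at its lowest located minimum, wherever nothing else is named.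

I take the shifts before the barriers, one level at a time, and I begin with a single point on its own. Going from B3LYP-D3(BJ)/def2-SVP to M06-2X/6-31G(d)//B3LYP-D3(BJ)/def2-SVP, in electronic energy in the gas phase, raises the barrier, counted from the reactant at its lowest located minimum, by 2.3 kcal/mol.

Next come two levels that share a functional and differ in basis set. Going from B3LYP-D3(BJ)/def2-SVP to PBE0-D3(BJ)/def2-SVP//B3LYP-D3(BJ)/def2-SVP, in electronic energy in the gas phase, lowers the barrier, counted from the reactant at its lowest located minimum, by 1.9 kcal/mol. Going from B3LYP-D3(BJ)/def2-SVP to PBE0-D3(BJ)/def2-TZVP//B3LYP-D3(BJ)/def2-SVP, in electronic energy in the gas phase, moves the barrier, counted from the reactant at its lowest located minimum, by 0.9 kcal/mol: the two values count as about the same.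

Two levels remain, each with its own functional and its own basis set. Going from B3LYP-D3(BJ)/def2-SVP to ωB97M-V/def2-TZVP//B3LYP-D3(BJ)/def2-SVP, in electronic energy in the gas phase, raises the barrier, counted from the reactant at its lowest located minimum, by 5.6 kcal/mol. Going from B3LYP-D3(BJ)/def2-SVP to ωB97X-D/6-311+G(d,p)//B3LYP-D3(BJ)/def2-SVP, in electronic energy in the gas phase, raises the barrier, counted from the reactant at its lowest located minimum, by 6.6 kcal/mol.

With the shifts written down, I turn to the barriers themselves, in the same order of levels. With the saddle point and the minima on both sides kept as optimised at B3LYP-D3(BJ)/def2-SVP, the barrier in electronic energy above the reactant at its lowest located minimum in the gas phase comes to 24.0 kcal/mol at B3LYP-D3(BJ)/def2-SVP, 26.3 kcal/mol at M06-2X/6-31G(d), 22.1 kcal/mol at PBE0-D3(BJ)/def2-SVP, 24.9 kcal/mol at PBE0-D3(BJ)/def2-TZVP, 29.6 kcal/mol at ωB97M-V/def2-TZVP and 30.6 kcal/mol at ωB97X-D/6-311+G(d,p).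

That leaves the product end of the path, and I keep the same order. The level of the geometry comes with a -41.1 kcal/mol reaction energy at B3LYP-D3(BJ)/def2-SVP in the gas phase, in electronic energy, between the reactant and the product, each at its lowest located minimum. The single point I began with carries a -46.6 kcal/mol reaction energy at M06-2X/6-31G(d)//B3LYP-D3(BJ)/def2-SVP in the gas phase, in electronic energy, between the reactant and the product, each at its lowest located minimum. The pair with the shared functional opens with a -51.2 kcal/mol reaction energy at PBE0-D3(BJ)/def2-SVP//B3LYP-D3(BJ)/def2-SVP in the gas phase, in electronic energy, between the reactant and the product, each at its lowest located minimum. Its second member carries a -46.4 kcal/mol reaction energy at PBE0-D3(BJ)/def2-TZVP//B3LYP-D3(BJ)/def2-SVP in the gas phase, in electronic energy, between the reactant and the product, each at its lowest located minimum. Of the remaining two, I write down a -44.4 kcal/mol reaction energy at ωB97M-V/def2-TZVP//B3LYP-D3(BJ)/def2-SVP in the gas phase, in electronic energy, between the reactant and the product, each at its lowest located minimum. My list closes with a -44.4 kcal/mol reaction energy at ωB97X-D/6-311+G(d,p)//B3LYP-D3(BJ)/def2-SVP in the gas phase, in electronic energy, between the reactant and the product, each at its lowest located minimum.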